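`C[C:4]#[N+:8][N-:5]c1ccc(F)cc1.C1C[C:7](=[O:1])C1`

Could you take me through this reaction, from the structures to the energies?

Start with the ring of five atoms in which the bonds change, C4, N8, N5, C7 and O1, in the reaction as drawn: `C[C:4]#[N+:8][N-:5]c1ccc(F)cc1.C1C[C:7](=[O:1])C1>>C[C:4]1=[N:8][N:5](c2ccc(F)cc2)[C:7]2(CCC2)[O:1]1`. The step drawn here, read from left to right, is a 1,3-dipolar cycloaddition of a nitrile imine to a carbonyl group.

On the left stand two molecules. One is a chain of atoms: a methyl group on C4, then C4 joined to N8 by a triple bond, then N8 joined to N5 by a single bond, and a fluorinated phenyl ring on N5. N8 carries a formal plus charge and N5 a formal minus charge, so the chain as a whole is neutral. The other molecule is a ketone with a four-membered carbon ring. Its carbonyl carbon is C7, and C7 is joined to O1 by a double bond.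

Now read across to the right. Two bonds form: C4-O1 and N5-C7. These two new bonds close the ring of five atoms, which runs from C4 through N8, N5, C7 and O1 back to C4. O1-C7 drops to a single bond. C4-N8 is drawn triple on the left and double on the right. The formal charges drawn on N8 and N5 are gone on the right. The methyl group stays on C4, and the fluorinated phenyl ring stays on N5. The carbonyl carbon keeps its place in the four-membered ring, so that atom is shared by the old ring and the new one.

The bond orders are of Wiberg's kind, in the IAO basis. The level is B3LYP-D3(BJ)/def2-SVP in the gas phase, the energies are given in electronic energy and a barrier is counted from the complex of the two partners, unless something else is named. The path has a single stage.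

Look at the pairs C4 with O1 and N5 with C7: the point at 2% of the stretch of the path in which the bonds change has an electronic energy at B3LYP-D3(BJ)/def2-SVP in the gas phase of 7.4 kcal/mol above the complex of the two partners, with 2.45 Å for C4-O1 (bond order 0.04), 2.58 Å for N5-C7 (0.07).

Where does the transition state lie on the way to the bonds C4-O1 and N5-C7? The transition state comes at 37% of the stretch of the path in which the bonds change.

How much of the change in C4-O1 and N5-C7 has happened there? At the transition state the two forming bonds stand, on average, at 27% of their change in bond order; under 40% counts as early and over 60% as late, so it is early; the per cent of the stretch measures something else, the place on the way.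

How high is the transition state in which C4-O1 and N5-C7 are forming? The calculation gives a 13.6 kcal/mol barrier at B3LYP-D3(BJ)/def2-SVP in the gas phase, in electronic energy, above the complex of the two partners. Beside it stands a 13.5 kcal/mol barrier at ωB97M-V/def2-TZVP//B3LYP-D3(BJ)/def2-SVP in the gas phase, in electronic energy, above the complex of the two partners.

Look again at C4-O1 and N5-C7: the point at 51% of the stretch of the path in which the bonds change has an electronic energy at B3LYP-D3(BJ)/def2-SVP in the gas phase of 11.0 kcal/mol above the complex of the two partners, with 1.83 Å for C4-O1 (bond order 0.48), 2.13 Å for N5-C7 (0.42).

The path goes on beyond the point at 51% of that stretch: the energy there is still 48.5 kcal/mol above the minimum at the product end of the path. The step as a whole comes out with a -37.5 kcal/mol reaction energy at B3LYP-D3(BJ)/def2-SVP in the gas phase, in electronic energy, between the minima at the two ends of the path.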